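`CC[S+:1]([CH2:8][CH3:3])[CH-:4]c1ccccc1>>[CH2:3]=[CH2:8].CC[S:1][CH2:4]c1ccccc1`

`CC[S+:1]([CH2:8][CH3:3])[CH-:4]C#N>>[CH2:3]=[CH2:8].CC[S:1][CH2:4]C#N`

One class holds both reactions shown: taken from left to right as drawn, either one is an alpha',beta elimination of a free sulfonium ylide over five centres, the ylide carbon taking the beta hydrogen, giving an alkene and a sulfide.

The same bonds change in both reactions, and the same kind of molecule stands on each left-hand side: a single sulfonium ylide, in which the positively charged S1 bears two ethyl groups and the negatively charged C4. In one of these ethyl groups, C8 is the carbon on S1 and C3 is the terminal carbon that holds H3. Each right-hand side has two molecules: ethene, made up of C3 and C8, and a neutral sulfide, in which S1 joins the remaining ethyl group to C4. The new bond on the right-hand side is H3-C4, and C3-C8 rises to a double bond. Gone are H3-C3 and C8-S1, and with them the formal charges on S1 and C4. The one group that is changed is the substituent on C4: a phenyl group in the phenyl member, a cyano group in the cyano member. On the left-hand side this group sits directly on the ylide carbon C4. On the right-hand side it sits on the same atom, which now also holds H3 and stands next to S1 in the sulfide.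

Lower means further towards the negative; at 1.0 kcal/mol or less apart, two reaction energies are too close to call; what is compared throughout is the reaction energy at B3LYP-D3(BJ)/def2-SVP in the gas phase; both reaction energies are defined alike: the difference between the separate, relaxed molecules of the two sides, with the left-hand side subtracted; the four numbers rest on the structures optimised at B3LYP-D3(BJ)/def2-SVP, on which the harmonic frequencies are computed at the same level; free energy is meant at 298.15 K, with each molecule as an ideal gas at 1 atm; two product molecules have more free motion than the one reactant had, and only the free energy counts that gain of entropy.

In electronic energy the reaction energy of the phenyl member is -20.7 kcal/mol and that of the cyano member -8.7 kcal/mol; the two differ by 12.0 kcal/mol, with the phenyl member the lower.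

In free energy, -32.4 kcal/mol is computed as the reaction energy of the phenyl member, -21.3 kcal/mol as that of the cyano member: a difference of 11.1 kcal/mol, and the phenyl member lies lower.

The difference, the cyano member's reaction energy less the phenyl member's, is what a formal exchange would cost or give: the cyano member's reaction forwards together with the phenyl member's backwards.

From electronic energy to free energy, -11.7 kcal/mol is the shift of the phenyl member's reaction energy and -12.6 kcal/mol that of the cyano member's; with its sign, the difference is +12.0 kcal/mol before and +11.1 kcal/mol after the change, 0.9 kcal/mol apart.

Within the class (45 counted pairs from 38 reactions), a reaction energy shifts by 13.4 kcal/mol in the median, a difference by 0.4 kcal/mol (sizes only); eight in ten differences change by 0.9 kcal/mol at most; 33 pairs can be ranked in electronic energy, and in free energy the ranking is unchanged in 31, reversed in none and lost, as too close, in 2; this pair was itself counted for the class.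

If a pair is a new one of this class, the difference in free energy can be put equal to the one in electronic energy, a rule that is off by 0.9 kcal/mol or less eight times out of ten; the lower member stays the lower in 31 of 33 pairs that can be ranked; for a single reaction energy the median shift is 13.4 kcal/mol: at least twice a difference's 0.4 kcal/mol; what is measured is the change of the kind of energy, not the error of the harmonic treatment.

This pair: a change of 0.9 kcal/mol in the difference, within the 0.9 kcal/mol that covers eight pairs in ten; and the phenyl member keeps the lower reaction energy from electronic energy to free energy.

How often such an estimate holds was counted on some computed cases of the class; for further cases it may hold less often.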